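`CCCC1C[O:9][CH2:8]1`

The reacting carbon C8 of the oxetane `CCCC1C[O:9][CH2:8]1` is a ring methylene: it carries H8a and H8b, is bound to the ring oxygen O9, and has as its other ring neighbour the carbon that bears a propyl group. That propyl-bearing carbon also carries one hydrogen and lies across the four-membered ring from O9. O9 has no substituent of its own; its second bond runs to the remaining ring methylene. No atom of the reactant bears a formal charge. The step as drawn is `CCCC1C[O:9][CH2:8]1>>CCC[C@H]1C[O+:9]=[C-:8]1.[H][H]`. The steps of its class are taken from two public data sets and computed anew: those in which the same pattern of bonds between the same elements forms, breaks and changes in order. One molecule enters, and two species leave. The two hydrogens on C8 are the atoms that depart: C8-H8a breaks, C8-H8b breaks, and H8a-H8b forms, giving the hydrogen molecule `[H][H]`. In the same step, C8-O9 rises to a double bond. The ring stays closed, and the propyl chain and the second ring methylene stay as drawn in the reactant. What is new in `CCC[C@@H]1[C-:8]=[O+:9]C1` is the double bond within the four-membered ring: C8 now bears no hydrogen and a formal negative charge, O9 bears a formal positive charge, and the propyl-bearing carbon is drawn with a defined configuration. At the saddle point, C8, H8a and H8b form a ring of three atoms, and C8-O9 lies outside it. Barriers from the minimum at the reactant end of the path, in electronic energy, in the gas phase, on geometries optimised at B3LYP-D3(BJ)/def2-SVP. Between B3LYP/def2-SVP and B3LYP-D3(BJ)/def2-SVP this step's barrier moves by -1.0 kcal/mol: from 87.1 kcal/mol to 86.1 kcal/mol. Its class, 75 steps computed alike, has a median of -0.7 kcal/mol for that change, with eight of ten from -0.9 kcal/mol to -0.5 kcal/mol: this step lies under the lower end of that span. For a next step of this class computed alike: add the class's median to the barrier at B3LYP/def2-SVP and allow for 0.2 kcal/mol: in eight of ten or more of these steps the sum lay that near the barrier at B3LYP-D3(BJ)/def2-SVP. On this step itself 87.1 kcal/mol with the median added gives 86.4 kcal/mol, 0.3 kcal/mol from the 86.1 kcal/mol at B3LYP-D3(BJ)/def2-SVP: outside that allowance; without the median added the miss is 1.0 kcal/mol; this step is one of the 75 steps counted.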